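`CO[C:5](=[CH2:4])[O:3][CH2:6][C:9](C(C)(C)C)=[CH2:1]`

Study notes on one swap at C9. The tert-butyl member as drawn: `CO[C:5](=[CH2:4])[O:3][CH2:6][C:9](C(C)(C)C)=[CH2:1]>>CO[C:5]([CH2:4][CH2:1][C:9](C(C)(C)C)=[CH2:6])=[O:3]`. The other member is the 4-pyridyl one, `[CH2:4]=[C:5](OC)[O:3][CH2:6][C:9](=[CH2:1])c1ccncc1`, with the same skeleton and the 4-pyridyl group on C9 in place of the tert-butyl group. Everything else in the two reactants matches: the methoxy group on C5, O3 between C5 and C6, and the methylene ends C4 and C1.

Reading reactant against product, C4-C1 forms and O3-C6 breaks. C5-O3 rises to a double bond, and so does C6-C9. C4-C5 drops to a single bond, and so does C9-C1. The atoms O3, C5, C4, C1, C9 and C6 make up a ring of six reacting atoms. C9 itself gains no bond and loses none in the drawn change. It stands right beside C1, the end that takes the new bond, and right beside C6, the end that loses O3.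

The forecaster reasoned that an aryl ring on C9 would stabilise the partly delocalised allyl array of the transition state through conjugation more than it would stabilise a localised alkene. It expected the tert-butyl group to give none of that conjugative help. The forecaster thought the tert-butyl group would also add a small cost as C6 and C1 pyramidalise, though it was mistaken about C6, which starts tetrahedral and flattens. The forecaster concluded that the 4-pyridyl member should have the lower barrier, and it guessed a size for the gap between the two.

Unless something else is named, barriers are counted from the reactant at its lowest located minimum and given in electronic energy, in the gas phase, at ωB97M-V/def2-TZVP//B3LYP-D3(BJ)/def2-SVP. The blind forecast that the 4-pyridyl member would have the lower barrier holds: the barrier in electronic energy above the reactant at its lowest located minimum at ωB97M-V/def2-TZVP//B3LYP-D3(BJ)/def2-SVP in the gas phase for the 4-pyridyl member, 23.9 kcal/mol, is lower than that for the tert-butyl member, 25.4 kcal/mol. On the size of the gap, the blind forecast of 2.0 kcal/mol for the gap by which the 4-pyridyl member would lie below the other, both barriers taken in electronic energy above the reactant at its lowest located minimum at ωB97M-V/def2-TZVP//B3LYP-D3(BJ)/def2-SVP in the gas phase, came out 0.5 kcal/mol too large, which counts as a hit. In the calculation, the barrier in electronic energy above the reactant at its lowest located minimum at ωB97M-V/def2-TZVP//B3LYP-D3(BJ)/def2-SVP in the gas phase of the tert-butyl member lies 1.5 kcal/mol above that of the 4-pyridyl member. Beside these stands a second pair of barriers: the barrier in electronic energy above the reactant at its lowest located minimum at B3LYP-D3(BJ)/def2-SVP in the gas phase for the 4-pyridyl member, 20.5 kcal/mol, and that for the tert-butyl member, 20.7 kcal/mol, are about the same.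

Now to each transition state. The bond orders are of Wiberg's kind, in the IAO basis, at B3LYP-D3(BJ)/def2-SVP. C1 stands next to the changed position, and the bond it takes is the one to look at now. The optimised structures have it that C4-C1 at the transition state of the 4-pyridyl member, 2.33 Å, is shorter than that bond at the transition state of the tert-butyl member, 2.47 Å. In bond order, the share of its change in bond order that C4-C1 has made at the transition state of the 4-pyridyl member, 32%, is larger than that at the transition state of the tert-butyl member, 26%.

C6 stands on the other side of C9, and it holds the bond that breaks. Here O3-C6 at the transition state of the tert-butyl member, 1.87 Å, is longer than that bond at the transition state of the 4-pyridyl member, 1.77 Å. Its bond order tells that the share of its change in bond order that O3-C6 has made at the transition state of the tert-butyl member, 47%, is larger than that at the transition state of the 4-pyridyl member, 40%. Within one member, at the transition state of the tert-butyl member, O3-C6 is further along than C4-C1. For the place of the saddle point on the path, the transition state is early in both members.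

The step ends at the product, and the reaction energy in electronic energy between the reactant and the product, each at its lowest located minimum at ωB97M-V/def2-TZVP//B3LYP-D3(BJ)/def2-SVP in the gas phase for the tert-butyl member, -35.2 kcal/mol, is higher than that for the 4-pyridyl member, -37.2 kcal/mol.

Does the O3-C6 distance at the transition state go along with the barrier in this pair?

In this pair the lower barrier in electronic energy above the reactant at its lowest located minimum at ωB97M-V/def2-TZVP//B3LYP-D3(BJ)/def2-SVP in the gas phase goes with the shorter O3-C6 distance at the transition state.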